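`C[C:2]1(C)[N:8]=[N:1][C:5]2(CCCC2)[S:7]1`

Two methyl groups on C2 and a cyclopentane ring that shares C5 with the heterocycle are what sit on the reacting carbons in `C[C:2]1(C)[N:8]=[N:1][C:5]2(CCCC2)[S:7]1>>C[C:2](C)=[S+:7][C-:5]1CCCC1.[N:8]#[N:1]`. The step drawn here, read from left to right, is a loss of dinitrogen from a 2,5-dihydro-1,3,4-thiadiazole to a reactive thiocarbonyl ylide, which goes on to a thiirane in the Barton-Kellogg olefination. The reactant is a spiro compound whose five-membered ring runs C2, N8, N1, C5, S7, and C5 belongs to the cyclopentane ring as well. Each of the two reacting carbons has one nitrogen and the sulfur as neighbours, carries two further carbons, and bears no hydrogen. Two bonds break: C2-N8 and N1-C5. N8 and N1 leave as dinitrogen, and N8-N1 rises from a double bond to a triple bond. In the other product, S7 stands between C2 and C5 in an open chain of three atoms. C2-S7 rises to a double bond, and S7 bears a formal positive charge. C5 bears a formal negative charge and has three bonds drawn to it: one to S7 and two within the cyclopentane ring. The two formal charges stand on neighbouring atoms, and the molecule is neutral overall. Every structure stays as optimised in the gas phase; a solvent model changes the energy alone; the barriers told here are electronic energies, all at B3LYP-D3(BJ)/def2-SVP; each barrier stands above the reactant at its lowest located minimum. This step has a barrier of 29.8 kcal/mol in a conductor-like polarizable continuum model of acetonitrile and one of 30.4 kcal/mol in the SMD (solvation model based on density) continuum model of acetonitrile, and the shift is +0.6 kcal/mol. With 33 steps of this class counted, eight of ten shifts lie from +0.4 kcal/mol to +1.2 kcal/mol, around a median of +0.9 kcal/mol; this step, itself counted, lies within that span. Where a further step of this class comes in, the class's rule gives that step's barrier in the SMD model of acetonitrile as the one in the conductor-like model of acetonitrile plus 0.9 kcal/mol, the margin being 0.5 kcal/mol, the span's greatest distance from the median; that margin is on the change of model alone; more than half of the median shift is margin here (0.5 kcal/mol of 0.9 kcal/mol): the direction carries to a further step, the size much less so. This step's barrier by the rule is 29.8 kcal/mol plus 0.9 kcal/mol, which is 30.7 kcal/mol; the barrier computed in the SMD model of acetonitrile is 30.4 kcal/mol; the two lie 0.3 kcal/mol apart, inside the margin; without the 0.9 kcal/mol of the rule the gap is 0.6 kcal/mol.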